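`C[C:5](=[CH2:7])[CH-:4][N+:1]#[C:6]C1CCCC1>>C[C:5]1=[CH:4][N:1]=[C:6](C2CCCC2)[CH2:7]1`

`COC(=O)c1ccc([C:6]#[N+:1][CH-:4][C:5](C)=[CH2:7])cc1>>COC(=O)c1ccc([C:6]2=[N:1][CH:4]=[C:5](C)[CH2:7]2)cc1`

As drawn, from left to right, either reaction is a 1,5-electrocyclisation of a C-vinyl nitrile ylide.

Both reactants contain the same open chain. The methylene carbon C7 is double-bonded to C5, which carries a methyl group and is bonded to C4. C4 bears one hydrogen and a formal negative charge and is bonded to N1, which bears a formal positive charge and is triple-bonded to C6. The cyclopentyl member and the 4-(methoxycarbonyl)phenyl member undergo the same bond changes. C6-C7 forms and joins the two ends of the chain; no bond breaks. In the same step, C5-C7 drops to a single bond, C4-C5 rises to a double bond and C6-N1 drops to a double bond. The one group that is changed stands on C6, an atom that gains a bond in the reaction. In the cyclopentyl member, C6 is attached to a carbon of a saturated cyclopentyl ring. In the 4-(methoxycarbonyl)phenyl member, C6 is attached to a carbon of a benzene ring, and the methyl ester group stands on the ring position opposite that carbon, further off from the reacting atoms. Each product is a neutral ring of five atoms, one of them nitrogen, with a carbon-nitrogen double bond and a carbon-carbon double bond. In each product, C7 is a methylene carbon between C5 and C6, and the group on C6 is the one that the reactant carried.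

Two barriers that lie 1.0 kcal/mol or less apart count as too close to call; the geometries come from B3LYP-D3(BJ)/def2-SVP for both kinds of energy, the harmonic frequencies from the same level; for either member a barrier is the height above the reactant at its lowest located minimum; the barriers are given at B3LYP-D3(BJ)/def2-SVP, in the gas phase, all of them; a free energy here means 298.15 K and an ideal gas at 1 atm for every molecule. The barriers in electronic energy are 13.9 kcal/mol for the cyclopentyl member and 12.6 kcal/mol for the 4-(methoxycarbonyl)phenyl member: the two lie 1.3 kcal/mol apart, and the 4-(methoxycarbonyl)phenyl member has the lower barrier. The cyclopentyl member comes to a barrier of 14.1 kcal/mol in free energy, the 4-(methoxycarbonyl)phenyl member to one of 13.4 kcal/mol; the gap, 0.7 kcal/mol, is too close to call. Going from electronic energy to free energy, the barrier of the cyclopentyl member moves by +0.2 kcal/mol, that of the 4-(methoxycarbonyl)phenyl member by +0.8 kcal/mol; the gap, the 4-(methoxycarbonyl)phenyl member's barrier less the cyclopentyl member's, goes from -1.3 kcal/mol to -0.7 kcal/mol: a move of 0.6 kcal/mol. Among 112 counted pairs that 98 reactions of the class form, the sizes of the moves have these medians: 0.8 kcal/mol for a barrier, 0.4 kcal/mol for a gap; for eight of ten gaps the move is 1.1 kcal/mol or less; counted over the 57 pairs whose gap is called in electronic energy: the same order in free energy in 43, the other order in 1, too close to call in 13; the count takes in this pair too. If a further pair of this class is in question, what the gap is in electronic energy serves as the estimate in free energy, and eight of ten stay within 1.1 kcal/mol of that; against a gap's 0.4 kcal/mol, a barrier's own median move is 0.8 kcal/mol: twice as much or more; these numbers leave aside how near the harmonic treatment comes to the truth. This pair's own move of the gap, 0.6 kcal/mol, lies within the 1.1 kcal/mol that covers eight cases of ten; the order of the two is called in electronic energy and too close to call in free energy.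

How often such an estimate holds was counted on some computed cases of the class; for further cases it may hold less often.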